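I begin with what the forecaster had in front of it. It saw the structures, the bonds that change, the level and the medium. It saw no number of the calculation. I take the same place and look at the reaction as drawn: `COc1cccc[n:8]1.C[CH:2](C)[Br:5]>>COc1cccc[n+:8]1[CH:2](C)C.[Br-:5]`.

As drawn, from left to right, this step is a Menshutkin-type alkylation of an azine at nitrogen by an alkyl halide.

Partner A is `COc1cccc[n:8]1`, which bears N8, and partner B is `C[CH:2](C)[Br:5]`, which bears C2 and Br5. I read the drawing step by step. N8 is the ring nitrogen of partner A. The methoxy group stands on the ring carbon next to N8. C2 carries two methyl groups and Br5. N8-C2 forms and C2-Br5 breaks, and bromide leaves as the anion. The product ring carries a formal positive charge on N8.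

Now the reasoning from those structures. The forecaster pictured N8 attacking C2 from the back side. It reasoned that the methoxy group would feed electron density toward the nitrogen. It also reasoned that the same group would stand in the way of the approach. The forecaster judged the nitrogen to be a weak nucleophile. It argued that the branching at C2 would push the transition state toward a carbocation-like arrangement. In the forecaster's view the polar continuum would moderate the cost of that arrangement. The forecaster concluded that a weak nitrogen meeting a branched carbon would still make the climb a hard one. The carbon-bromine bond should be stretched beyond its normal length at the saddle point. The forecaster assumed that the nitrogen-carbon distance would stay long, since a neutral nucleophile should develop its bond only late. It reasoned that the ion pair would be weakly favoured at best, so the transition state should sit past the midpoint. The forecaster concluded that the transition state would be late, with the bromide largely detached.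

I commit to that list and open the calculation. I take the breaking bond. Its starting point comes with C2-Br5 at 2.03 Å at the reactant end of the path. At the saddle point the optimised structure has C2-Br5 at 2.68 Å at the transition state. The forecast of 2.55 Å for C2-Br5 was 0.13 Å too short, which counts as a hit.

The forming bond is my next question. The same structure has N8-C2 at 2.38 Å. The forecast of 2.15 Å for N8-C2 was 0.23 Å too short. Then I look past the saddle point and find N8-C2 at 1.51 Å at the product end of the path. I also want the line of attack at C2, and the saddle point has an angle N8-C2-Br5 of 152° at the transition state.

Distances are one measure. Bond orders are my second. By bond order is meant the Wiberg bond order in the IAO basis, by charge the IAO charge, at B3LYP-D3(BJ)/ma-def2-SVP (with p functions on hydrogen). At the saddle point I find a bond order of 0.21 for N8-C2 at the transition state and a bond order of 0.36 for C2-Br5. I convert these into progress. N8-C2 has covered 23% of the way to its product bond order. C2-Br5 has covered 61% of the way to its product bond order. The two forming and breaking bonds have made 42% of their change in bond order on average.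

Where, then, does the saddle point stand on the path? The blind forecast that the transition state would be late does not hold: the transition state is central. At the transition state, N8-C2 is less advanced than C2-Br5. The path runs in one stage.

Now I follow the charge, atom by atom. On the nitrogen I set N8 with a charge of -0.35 e at the reactant end of the path beside N8 with a charge of -0.27 e at the transition state. On the central carbon I set C2 with a charge of -0.06 e at the reactant end of the path beside C2 with a charge of 0.14 e at the transition state. On the bromine I set Br5 with a charge of -0.19 e at the reactant end of the path beside Br5 with a charge of -0.72 e at the transition state. Then I count by molecule. Partner A has given up 0.18 e of charge at the transition state, and partner B has taken up 0.18 e of charge at the transition state.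

Only the energies remain. Unless something else is named, an energy here is an electronic energy at B3LYP-D3(BJ)/def2-TZVP on geometries from B3LYP-D3(BJ)/ma-def2-SVP (with p functions on hydrogen) in a conductor-like polarizable continuum model of acetonitrile, and a barrier is counted from the complex of the two partners; the geometries were optimised in that medium too. I check the orbitals, since I want the direction of the electron flow on record. The gap from the HOMO of partner A to the LUMO of partner B at B3LYP-D3(BJ)/ma-def2-SVP (with p functions on hydrogen), 6.1 eV, is smaller than the gap from the HOMO of partner B to the LUMO of partner A at B3LYP-D3(BJ)/ma-def2-SVP (with p functions on hydrogen), 6.6 eV.

Next I take the two ends of the path. For the whole step the calculation has a reaction energy of -15.5 kcal/mol in electronic energy between the minima at the two ends of the path at B3LYP-D3(BJ)/def2-TZVP//B3LYP-D3(BJ)/ma-def2-SVP (with p functions on hydrogen) in a conductor-like polarizable continuum model of acetonitrile. At this level, and between these two minima, the ion pair is more strongly favoured than the forecaster guessed.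

One question is left, the height of the climb. The computed answer is a 17.4 kcal/mol barrier in electronic energy above the complex of the two partners at B3LYP-D3(BJ)/def2-TZVP//B3LYP-D3(BJ)/ma-def2-SVP (with p functions on hydrogen) in a conductor-like polarizable continuum model of acetonitrile. The blind forecast of 24.0 kcal/mol for the barrier in electronic energy above the complex of the two partners at B3LYP-D3(BJ)/def2-TZVP//B3LYP-D3(BJ)/ma-def2-SVP (with p functions on hydrogen) in a conductor-like polarizable continuum model of acetonitrile was 6.6 kcal/mol too high.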